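`[CH2:1]=[N+:8]=[N-:9].Fc1c(F)c(F)c([C:2]#[CH:5])c(F)c1F>>Fc1c(F)c(F)c([C:2]2=[CH:5][CH2:1][N:8]=[N:9]2)c(F)c1F`

`[CH2:1]=[N+:8]=[N-:9].Fc1cc(F)cc([C:2]#[CH:5])c1>>Fc1cc(F)cc([C:2]2=[CH:5][CH2:1][N:8]=[N:9]2)c1`

Each of the two reactions drawn here, read from left to right, is a 1,3-dipolar cycloaddition of a diazo compound to an alkyne.

The single change between the two structures is the aryl group on C2: the pentafluorophenyl member has a pentafluorophenyl ring there, and the 3,5-difluorophenyl member has a 3,5-difluorophenyl ring. In each member this ring is bonded directly to C2, through one ring carbon, and C2 is an atom that gains a bond in the reaction. The pentafluorophenyl ring has fluorine on both ortho carbons, both meta carbons and the para carbon. The 3,5-difluorophenyl ring has fluorine on both meta carbons and hydrogen on the ortho and para carbons. The partner in both members is diazomethane, a linear chain of three atoms: the methylene carbon C1, the central nitrogen N8 with a formal positive charge, and the terminal nitrogen N9 with a formal negative charge. The other reactant is a terminal alkyne, with hydrogen on C5 and the aryl ring on C2. Two bonds form, C1-C5 and N9-C2, and neither reactant loses an atom. C1-N8 drops to a single bond, and the triple bond C5-C2 drops to a double bond. Each product holds a ring of five atoms, in the sequence C1, C5, C2, N9, N8, with a methylene group at C1, a carbon-carbon double bond, a nitrogen-nitrogen double bond and the aryl ring on C2.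

All barriers here are electronic energies from one level, B3LYP-D3(BJ)/def2-SVP; the two barriers have one kind of zero: the separated molecules; gaps of 1.0 kcal/mol or less are left uncalled; the energies in both media rest on the geometries optimised in the gas phase.

In the gas phase the calculation gives 10.2 kcal/mol for the pentafluorophenyl member and 11.6 kcal/mol for the 3,5-difluorophenyl member: the pentafluorophenyl member has the lower one, by 1.4 kcal/mol.

In a conductor-like polarizable continuum model of acetonitrile, the pentafluorophenyl member has a barrier of 10.3 kcal/mol and the 3,5-difluorophenyl member one of 11.4 kcal/mol; the gap is 1.1 kcal/mol, and the lower barrier is the pentafluorophenyl member's.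

From the gas phase to the conductor-like model of acetonitrile the pentafluorophenyl member's barrier moves by +0.1 kcal/mol and the 3,5-difluorophenyl member's by -0.2 kcal/mol; taken as the 3,5-difluorophenyl member's barrier less the pentafluorophenyl member's, the gap is +1.4 kcal/mol in the gas phase and +1.1 kcal/mol in the conductor-like model of acetonitrile, a move of 0.3 kcal/mol.

Over 326 counted pairs, made of 312 reactions of this class, by size, the median move is 1.5 kcal/mol for a barrier and 0.6 kcal/mol for a gap, and eight gaps of ten move by 1.4 kcal/mol or less; counted over the 225 pairs whose gap is called in the gas phase: the same order in the conductor-like model of acetonitrile in 203, the other order in 1, too close to call in 21; the count holds this pair too.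

For a further pair of this class, carry the gap over from the gas phase to the conductor-like model of acetonitrile unchanged and allow 1.4 kcal/mol, which covers eight cases of ten; the barriers themselves move at least twice as far: 1.5 kcal/mol in the median against 0.6 kcal/mol; the 1.4 kcal/mol comes from the spread of the gaps' moves and holds nothing of the error of the continuum model.

This pair's gap moves by 0.3 kcal/mol, within the 1.4 kcal/mol that eight of ten keep; and the order stands: the lower barrier is the pentafluorophenyl member's in the gas phase and in the conductor-like model of acetonitrile.

How often such an estimate holds was counted on some computed cases of the class; for further cases it may hold less often.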